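`C[C:1](=[CH2:2])[C-:8](c1ccoc1)[N+:5](C)=[CH2:4]`

Let us begin with what stays the same in both reactions. Each starts from an open chain in which C8 bears a formal negative charge and N5 a formal positive charge. N5 holds a methyl group and is double-bonded to the methylene end C4. C8 is joined to C1, and C1 holds a methyl group and is double-bonded to the methylene end C2. Here is the 3-furyl member: `C[C:1](=[CH2:2])[C-:8](c1ccoc1)[N+:5](C)=[CH2:4]>>C[C:1]1=[C:8](c2ccoc2)[N:5](C)[CH2:4][CH2:2]1`. And here is the dimethoxymethyl member: `COC(OC)[C-:8]([C:1](C)=[CH2:2])[N+:5](C)=[CH2:4]>>COC(OC)[C:8]1=[C:1](C)[CH2:2][CH2:4][N:5]1C`.

What has to happen? C4-C2 forms. C8-C1 rises to a double bond, N5-C4 drops to a single bond, and C1-C2 drops to a single bond. Each product has a five-membered ring that holds one nitrogen.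

What differs? Only the group on C8: a 3-furyl group in one reaction, a dimethoxymethyl group in the other. Where does it sit relative to the reacting atoms? C8 is neither end of the new bond. It is bonded to C1 and to N5, and those two atoms carry C2 and C4. The group therefore stands on an atom of the ring that closes.

That leaves you with two questions. Does the group on C8 shift the barrier, and in which direction? And what does the transition state look like with each group in place?

For what follows, energies are given in electronic energy at ωB97M-V/def2-TZVP//B3LYP-D3(BJ)/def2-SVP in the gas phase and a barrier is counted from the reactant at its lowest located minimum, unless something else is named. Now the barrier: in the calculation, from the dimethoxymethyl member to the 3-furyl member the barrier in electronic energy above the reactant at its lowest located minimum at ωB97M-V/def2-TZVP//B3LYP-D3(BJ)/def2-SVP in the gas phase goes up by 1.6 kcal/mol, from 7.1 kcal/mol to 8.7 kcal/mol.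

Turn to the transition state of each member, and keep the two side by side. By bond order is meant the Wiberg bond order in the IAO basis, by charge the IAO charge, at B3LYP-D3(BJ)/def2-SVP. Where on the path does the saddle point stand? The transition state is early in both members.

Now take the new bond, C4-C2. What charge sits on its two ends? The two members are about the same in the charge on C4 and the charge on C2, all at the transition state.

Where does the step end? For the two ring products, the reaction energy in electronic energy between the reactant and the product, each at its lowest located minimum at ωB97M-V/def2-TZVP//B3LYP-D3(BJ)/def2-SVP in the gas phase for the 3-furyl member, -50.8 kcal/mol, is lower than that for the dimethoxymethyl member, -49.6 kcal/mol.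

Now compare the two barriers once again, and see for yourself how far the effect hangs on the method. The barrier in electronic energy above the reactant at its lowest located minimum at B3LYP-D3(BJ)/def2-SVP in the gas phase for the 3-furyl member, 9.2 kcal/mol, is higher than that for the dimethoxymethyl member, 7.5 kcal/mol.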